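How high does the barrier stand when an amide turns about the bond joining its carbonyl carbon to a nitrogen that bears a ring? Two drawings put the question: `FC(c1ccc(cc1)-c1n2c[c:1](ncc2nc1)[C:6]([N:4]([CH3:2])[c:3]1nnc(C)cc1)=[O:5])(F)F`, molecule A, and `c1c(C[CH2:11][C:10](=[O:13])[N:8]([CH3:7])[c:9]2[c:12](nc3n2cc(cc3)C(=O)N2CCN(CC2)C(C)=O)C)cccc1`, molecule B. In each the step is a turn around the bond from carbon to nitrogen in an N-aryl amide. At the moving part the two are alike in outline: N4 and N8 each carry a methyl group, a carbonyl carbon and a ring carbon, and the methyl carbon and the ring carbon are the two groups the carbonyl oxygen can face. The bond under watch is C6-N4 in molecule A and C10-N8 in molecule B. OrbMol v2 (a neural network potential) produced the geometries and energies. The two differ on both flanks of the axis. In molecule A, C3 belongs to a six-membered ring with two adjacent ring nitrogens and a methyl group on its far side, and C6 is bonded to C1 of a fused bicyclic system that carries a phenyl ring with a trifluoromethyl group. In molecule B, C9 belongs to the five-membered half of a fused bicyclic system, bonded to a ring nitrogen and to C12, which bears a methyl group, while C10 is bonded to C11, the start of an open chain ending in a phenyl ring; a piperazine amide hangs far off on the six-membered half.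

Molecule A comes first. The side of O5 of molecule A is held by C2 in the first minimum and by C3 in the second minimum. C6-N4 of molecule A is 1.37 Å in the first minimum, 1.43 Å in the transition structure and 1.37 Å in the second minimum. A turn about C3-N4 of molecule A comes with the motion, and a turn about C6-C1 of molecule A comes with the motion. The scale is gas-phase electronic energy, from the starting form. The path crosses a saddle point 10.1 kcal/mol above the start for molecule A. One starting conformer of each molecule was followed. The end minus the start of molecule A is 0.3 kcal/mol, too little to call one the lower. OrbMol v2 imitates ωB97M-V/def2-TZVPD.

The second axis can be followed atom by atom. The side of O13 of molecule B is held by C7 in the first minimum and by C9 in the second minimum. The dihedral angle O13-C10-N8-C7 of molecule B is about 0° in the first minimum, 67° at the transition state and about 175° in the second minimum. The torsion O13-C10-N8-C9 of molecule B reads -66° in the transition state, against about -160° in the first minimum and about 0° in the second minimum. At the saddle point C7 and C9 of molecule B straddle the carbonyl plane and lean toward O13. C10-N8 of molecule B moves from 1.38 Å through 1.46 Å at the transition state to 1.38 Å. The angle sum at N8 of molecule B reads about 340° in the transition state, against 357° in the first minimum and 360° in the second minimum. C10-O13 of molecule B goes from 1.21 Å in the first minimum to 1.20 Å in the transition structure and to 1.22 Å in the second minimum. C10-C11 of molecule B reads 1.50 Å in the transition state, against 1.52 Å in the first minimum and 1.51 Å in the second minimum. The tilt about C9-N8, counted from flat, of molecule B reads about 55° in the transition structure, against about 75° in the first minimum and about 60° in the second minimum. Its turn demands an 18.9 kcal/mol barrier for molecule B. One transition state was found in each molecule, and others may exist. Counted from the start, the final form of molecule B is 4.1 kcal/mol higher. The profile also holds a return barrier of molecule B of 14.8 kcal/mol. Molecule B has the higher barrier, 8.8 kcal/mol above that of molecule A. The comparison spans a fused ring system on C6 against an open chain on C10, and a six-membered ring on N4 against a five-membered ring on N8. These are different molecules, so a gap in barrier need not come from the axis alone.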